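Which bonds change in the step `[CH:7]#[N+:8][S-:2].C[C:4](C)=[CH:9]c1ncco1>>C[C:4]1(C)[S:2][N:8]=[CH:7][C@@H:9]1c1ncco1`, and how high is its barrier?

Two bonds have to be made: C7-C9 forms and S2-C4 forms. Two existing bonds change order: C7-N8 drops to a double bond and C9-C4 drops to a single bond. Nothing has to be broken outright.

The reactant `[CH:7]#[N+:8][S-:2]` is a chain of three heavy atoms. C7 carries one hydrogen and is joined by a triple bond to N8, which bears a formal plus charge. N8 is joined by a single bond to S2, which bears a formal minus charge. The two ends of this chain are C7 and S2, and these are the atoms that take up the new bonds.

The other reactant, `C[C:4](C)=[CH:9]c1ncco1`, has its double bond between C4 and C9. C4 carries two methyl groups. C9 carries one hydrogen and an oxazole ring, attached through the ring carbon that stands between the ring oxygen and the ring nitrogen. That ring holds no labelled atom, and it is drawn the same on both sides of the arrow.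

Each end of the chain meets one end of the double bond: C7 meets C9, the carbon with the ring, and S2 meets C4, the carbon with the two methyl groups. The chain adds across the double bond, so a ring closes, and the step is a cycloaddition. The product `C[C:4]1(C)[S:2][N:8]=[CH:7][C@@H:9]1c1ncco1` has a five-membered ring that runs C4, S2, N8, C7, C9 and back to C4. Sulfur and nitrogen stay joined by a single bond, and the product bears no formal charges. C9 is a stereocentre with a defined configuration as drawn.

What remains is the height of the barrier, a question for the calculation.

Each number in a solvent rests on single points at the gas-phase geometries, in electronic energy at B3LYP-D3(BJ)/def2-SVP, and is set against the gas phase; the barrier is counted from the complex of the two partners; up to 0.5 kcal/mol counts as about the same. In the calculation this cycloaddition has a barrier of 18.3 kcal/mol in the gas phase. In the conductor-like model acetonitrile lowers the barrier by 1.1 kcal/mol and toluene lowers it by 0.5 kcal/mol: the second counts as about the same as in the gas phase. In SMD acetonitrile lowers the barrier by 1.2 kcal/mol and toluene raises it by 0.2 kcal/mol: the second counts as about the same as in the gas phase. Between the conductor-like model and SMD the barrier differs most for toluene: by 0.7 kcal/mol, SMD's being the higher. By charge is meant the IAO charge. The labelled atoms are C7, N8 and S2 of the three-atom chain and C4 and C9 of the carbon-carbon double bond; at them C7-C9 forms, S2-C4 forms, C7-N8 drops to a double bond and C9-C4 drops to a single bond. At the transition state the labelled atoms bear 0.11 e less charge, signs aside, than at the reactant end of the path. In every 100 steps computed alike whose labelled atoms bear over 0.10 e less charge, signs aside, at the transition state, acetonitrile in the conductor-like model lowers the barrier in 31, raises it in 34 and leaves it about the same in 35: this step belongs to the 31 with the lower barrier; in SMD acetonitrile lowers this step's barrier.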